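`FC(F)(F)[C@@H:5]([CH2:9][CH:6]=[CH2:2])[CH:4]=[CH2:8]>>FC(F)(F)/[CH:5]=[CH:4]\[CH2:8][CH2:2][CH:6]=[CH2:9]`

`CS[C@H:5]([CH2:9][CH:6]=[CH2:2])[CH:4]=[CH2:8]>>CS/[CH:5]=[CH:4]\[CH2:8][CH2:2][CH:6]=[CH2:9]`

The two reactions shown share their class: either one, taken from left to right as drawn, is a Cope rearrangement.

One swap separates the two: the trifluoromethyl member has a trifluoromethyl group on C5, and the methylthio member has a methylthio group there, attached through sulfur. Everything else in the drawings carries the same labels, so one account of the bonds covers both members.

Left-hand side, each member: one open-chain diene. C5 is a saturated carbon holding the group, a hydrogen, a vinyl arm made of C4 and C8, and an allyl arm running through C9, C6 and C2. Right-hand side, each member: again one open chain, now running C5, C4, C8, C2, C6, C9, with a double bond at each end.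

Bonds, then. The right-hand side has C2-C8, a new bond joining the ends of the two arms. C9-C5 is gone. C5-C4 rises to a double bond, and so does C6-C9. C2-C6 drops to a single bond, and so does C4-C8.

Where the changed group sits: directly on C5 on both sides, which puts it on an atom whose bonds change, at one end of the broken C9-C5. The new bond is further off, with C4 standing between C5 and C8.

Lower means further towards the negative; at 1.0 kcal/mol or less apart, two reaction energies are too close to call; what is compared throughout is the electronic reaction energy in the gas phase; one definition serves both members: right-hand side less left-hand side, taken between the reactant and the product, each at its lowest located minimum; structures are not part of the comparison: reactants and products are those optimised at B3LYP-D3(BJ)/def2-SVP for both levels.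

The trifluoromethyl member's reaction energy at B3LYP-D3(BJ)/def2-SVP amounts to 1.6 kcal/mol, the methylthio member's to -1.8 kcal/mol; the two differ by 3.4 kcal/mol, with the methylthio member the lower.

At B3LYP-D3(BJ)/def2-TZVP, 1.7 kcal/mol is computed as the reaction energy of the trifluoromethyl member, -1.6 kcal/mol as that of the methylthio member: the methylthio member is lower in reaction energy by 3.3 kcal/mol.

Run the methylthio member's reaction forwards and the trifluoromethyl member's backwards, on paper: the energy of that exchange is the methylthio member's reaction energy less the trifluoromethyl member's.

Between B3LYP-D3(BJ)/def2-SVP and B3LYP-D3(BJ)/def2-TZVP the shifts in reaction energy are +0.1 kcal/mol for the trifluoromethyl member, +0.2 kcal/mol for the methylthio member; the difference was -3.4 kcal/mol and becomes -3.3 kcal/mol: a change of 0.1 kcal/mol.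

For 249 pairs from 192 reactions of the class, signs aside, the median is 0.5 kcal/mol for a reaction energy's shift and 0.5 kcal/mol for a difference's change, and 0.9 kcal/mol bounds the change in eight pairs out of ten; a lower member is named at B3LYP-D3(BJ)/def2-SVP in 184 pairs; at B3LYP-D3(BJ)/def2-TZVP that member stays lower in 166, gives way in none, and the call is too close in 18; this pair was itself counted.

For one more pair from the class, the difference at B3LYP-D3(BJ)/def2-SVP is kept as the estimate at B3LYP-D3(BJ)/def2-TZVP, with 0.9 kcal/mol either way covering eight cases out of ten; in 166 of the 184 ranked pairs the lower member stays the same; single reaction energies are shifted no more than differences in this class: 0.5 kcal/mol against 0.5 kcal/mol in the median; the accuracy of either level is not what these counts test.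

In this pair the difference changes by 0.1 kcal/mol, within the rule's 0.9 kcal/mol; and the methylthio member keeps the lower reaction energy from B3LYP-D3(BJ)/def2-SVP to B3LYP-D3(BJ)/def2-TZVP.

How often such an estimate holds was counted on some computed cases of the class; for further cases it may hold less often.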